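`F/[CH:2]=[CH:4]/[CH:3]=[CH2:1].CO/[CH:9]=[CH:7]/C#N`

The ring to watch has six atoms, C1, C3, C4, C2, C7 and C9, and it appears in this reaction: `F/[CH:2]=[CH:4]/[CH:3]=[CH2:1].CO/[CH:9]=[CH:7]/C#N>>CO[C@@H:9]1[CH2:1][CH:3]=[CH:4][C@@H:2](F)[C@H:7]1C#N`. One partner is a diene, a chain of four carbons, C1, C3, C4 and C2 along the chain, with double bonds at C1-C3 and C4-C2 and a single bond at C3-C4. C1 is a bare methylene end, and C2 carries a fluorine. The other partner is an alkene with its double bond at C9-C7; C9 carries a methoxy group through its oxygen, C7 carries a cyano group, and the two groups stand trans across the double bond. With the cyano group as reference, the transition state is endo. C1-C9 and C2-C7 form as new carbon-carbon single bonds in the same step, C1-C3, C4-C2 and C9-C7 each drop to a single bond, and C3-C4 rises to a double bond. New in the product is a six-membered carbon ring: C9 with its methoxy group stands beside C1, now a ring methylene, and C2 with its fluorine stands beside C7 with its cyano group.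

We have computed 39 reactions of this reaction's class ourselves and counted them into a card (the numbers of one class's reactions, counted together); as drawn, each of them is a Diels-Alder reaction; without exception they pair a 1-substituted open-chain diene with an (E)-1,2-disubstituted alkene; for each the path counted is the one that puts the dienophile's carbonyl, cyano or nitro group on its double bond endo (under the diene, towards its two inner carbons) and places the carbon that bears it 1,2 to the diene's substituted carbon on the new ring. All energies here are electronic, at ωB97M-V/def2-TZVP//B3LYP-D3(BJ)/def2-SVP in the gas phase, and a barrier is measured from the separated molecules. The barriers on the card centre on a median of 18.4 kcal/mol and, for eight of ten, stay between 15.1 kcal/mol and 24.7 kcal/mol. As an estimate for a member left out, the median of the others has a mean absolute error of 3.1 kcal/mol; for 51% of the members it lies within two kcal/mol. Estimated from the other members alone, this reaction's barrier is 18.3 kcal/mol. The barrier that the calculation finds for this reaction is 24.4 kcal/mol. Against the card's middle eight tenths this barrier lies inside the span. The estimate stands 6.1 kcal/mol too low, which is larger than the 3.1 kcal/mol that the card errs by on the mean. Of the two forming bonds the card counts, in each reaction, the shorter and the longer; at the saddle point, eight of ten of the card's reactions show the shorter forming bond (C2-C7 here) at 1.99 Å to 2.17 Å; estimate 2.07 Å, calculation 2.21 Å; eight of ten of the card's reactions show the longer forming bond (C1-C9 here) at 2.30 Å to 2.57 Å; estimate 2.46 Å, calculation 2.24 Å.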